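Note to self, reading `[CH:7]#[N+:8][S-:2].C[C:3]1=[CH:9]CCC1=O>>C[C@:3]12C(=O)CC[C@H:9]1[CH:7]=[N:8][S:2]2`: the bonds to make are C7-C9 and S2-C3. C9-C3 drops to a single bond. C7-N8 is drawn triple on the left and double on the right. The step drawn here, read from left to right, is a 1,3-dipolar cycloaddition of a nitrile sulfide to an alkene.

Now the left side, atom by atom. In `[CH:7]#[N+:8][S-:2]` the chain runs C7, N8, S2: C7 carries the one hydrogen, N8 has the formal plus charge, and S2 has the formal minus charge. In `C[C:3]1=[CH:9]CCC1=O` C3 and C9 are the two ends of the ring's carbon-carbon double bond. C3 carries the methyl group and is bonded to the ketone carbon, while C9 carries a hydrogen. C7 goes onto C9 and S2 goes onto C3. The new ring then runs through C7, N8, S2, C3 and C9.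

On the right, `C[C@:3]12C(=O)CC[C@H:9]1[CH:7]=[N:8][S:2]2` has no formal charges left. C3 now holds the methyl group, the ketone carbon, C9 and S2. N8 stays bonded to S2 and is doubly bonded to C7, and C7 keeps its hydrogen. The ketone is drawn unchanged. Read as a whole, the product has two five-membered rings that share one edge.

Conventions for these notes: barriers are counted from the complex of the two partners; unless something else is named they are given in electronic energy, in the gas phase, at B3LYP-D3(BJ)/def2-SVP. Also, by bond order is meant the Wiberg bond order in the IAO basis.

Three things to work out from here: the place of the transition state, the height of the barrier, and how the two new bonds share the path.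

Where on the path does the transition state lie? The transition state comes at 24% of the stretch of the path in which the bonds change. Judged by how far the bond changes have come, the transition state is early.

Next, look at the distances between C7 and C9 and between S2 and C3 at this place on the path. 25% into the stretch of the path in which the bonds change, the electronic energy at B3LYP-D3(BJ)/def2-SVP in the gas phase stands at 9.4 kcal/mol above the complex of the two partners; C7-C9 is 2.17 Å long (bond order 0.32), S2-C3 is 2.92 Å long (0.18).

How high is the barrier? The calculation gives a barrier in electronic energy above the complex of the two partners at B3LYP-D3(BJ)/def2-SVP in the gas phase that comes to 9.4 kcal/mol. Right beside it stands a barrier in electronic energy above the complex of the two partners at ωB97M-V/def2-TZVP//B3LYP-D3(BJ)/def2-SVP in the gas phase that comes to 13.7 kcal/mol.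

Do C7-C9 and S2-C3 change together or one after the other? Along the path S2-C3 lags behind C7-C9. Along the path the bonds change in one stage. C7-C9 is half changed at 35% of the stretch of the path in which the bonds change, and S2-C3 is half changed at 52% of that stretch.

Then the close of the stretch, with the same atom pairs C7, C9 and S2, C3 in view. 100% into the stretch of the path in which the bonds change, the electronic energy at B3LYP-D3(BJ)/def2-SVP in the gas phase stands at 30.5 kcal/mol below the complex of the two partners; C7-C9 is 1.52 Å long (bond order 0.98), S2-C3 is 2.09 Å long (0.82). At 100% of that stretch the path is not yet at its end: the energy there lies 4.9 kcal/mol above the minimum at the product end of the path. The step comes out with a -35.4 kcal/mol reaction energy in electronic energy between the minima at the two ends of the path at B3LYP-D3(BJ)/def2-SVP in the gas phase. This step's reaction energy is better taken from ωB97M-V/def2-TZVP, which on the same geometries gives -43.7 kcal/mol.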